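`Fc1ccc([C@H:2]2[CH:4]=[CH:9][S:8]2)cc1>>Fc1ccc(/[CH:2]=[CH:4]/[CH:9]=[S:8])cc1`

`c1coc([C@@H:2]2[CH:4]=[CH:9][S:8]2)c1>>c1coc(/[CH:2]=[CH:4]/[CH:9]=[S:8])c1`

One class holds both reactions shown: taken from left to right as drawn, either one is a four-electron ring opening of a 2H-thiete.

The single change between the two structures is the group on C2: the 4-fluorophenyl member carries a 4-fluorophenyl group there, the 2-furyl member a 2-furyl group. On the left-hand side of each reaction stands a four-membered ring of three carbons and one sulfur, with one carbon-carbon double bond in it and the group on its saturated carbon. On the right-hand side stands an open chain of three carbons that ends in a carbon-sulfur double bond, with the group at the other end of the chain. The ring atoms run C2, C4, C9, S8 and back to C2. In both reactions the S8-C2 bond breaks. C4-C2 rises to a double bond, C9-C4 drops to a single bond, and S8-C9 rises to a double bond. C2 is a stereocentre on the left-hand side; on the right-hand side it is an alkene carbon, and the C4-C2 double bond is drawn trans. The changed group sits directly on C2, an atom whose bonds change, on both sides of each reaction. In the 4-fluorophenyl member the fluorine stands at the ring position opposite the attachment to C2; in the 2-furyl member the ring oxygen is adjacent to the carbon attached to C2.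

Two reaction energies within 1.0 kcal/mol of each other are too close to call; otherwise the more negative one is named as the lower; reactants and products keep the structures optimised at B3LYP-D3(BJ)/def2-SVP, where their harmonic frequencies are computed as well; the reaction energies compared come from the single level B3LYP-D3(BJ)/def2-SVP, for the gas phase; for both members the reaction energy is taken between the reactant and the product, each at its lowest located minimum, right-hand side less left-hand side; in the zero-point-corrected energy each molecule's electronic energy is raised by the zero-point energy of its harmonic vibrations. In electronic energy, -14.7 kcal/mol is computed as the reaction energy of the 4-fluorophenyl member, -17.7 kcal/mol as that of the 2-furyl member: a difference of 3.0 kcal/mol, and the 2-furyl member lies lower. In the zero-point-corrected energy the reaction energy of the 4-fluorophenyl member is -14.6 kcal/mol and that of the 2-furyl member -17.5 kcal/mol; the 2-furyl member's reaction energy is the lower of the two, by 2.9 kcal/mol. The 2-furyl member's reaction energy less the 4-fluorophenyl member's equals the energy of an exchange on paper, in which the 2-furyl member's reaction runs forwards and the 4-fluorophenyl member's backwards. The 4-fluorophenyl member's reaction energy shifts by +0.1 kcal/mol between electronic energy and the zero-point-corrected energy; the 2-furyl member's shifts by +0.2 kcal/mol: the difference goes from -3.0 kcal/mol to -2.9 kcal/mol, a change of 0.1 kcal/mol. The count for this class covers 35 pairs built from 31 reactions: a pair's difference changes by a median of 0.2 kcal/mol, against 0.1 kcal/mol for a reaction energy alone, both as sizes; in eight pairs out of ten the change is 0.3 kcal/mol or less; 26 pairs can be ranked in electronic energy, and in the zero-point-corrected energy the ranking is unchanged in 26, reversed in none and lost, as too close, in none; this pair was itself counted. For a pair of the class that was not counted, the difference in electronic energy serves as the estimate in the zero-point-corrected energy, to within 0.3 kcal/mol eight times out of ten; of the 26 ranked pairs the ranking survives in 26; single reaction energies are shifted no more than differences in this class: 0.1 kcal/mol against 0.2 kcal/mol in the median; the 0.3 kcal/mol reflects how the differences scatter, not how accurate the harmonic treatment is. This pair's own difference changes by 0.1 kcal/mol between the two settings, within the rule's 0.3 kcal/mol; and the 2-furyl member keeps the lower reaction energy from electronic energy to the zero-point-corrected energy.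

How often such an estimate holds was counted on some computed cases of the class; for further cases it may hold less often.

With the geometries unchanged, a better level, ωB97M-V/def2-TZVP, gives electronic reaction energies of -7.1 kcal/mol for the 4-fluorophenyl member and -9.2 kcal/mol for the 2-furyl member.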